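`C=C/[CH:9]=[N+:5](/C)[O-:8].c1coc([C:4]#[CH:7])c1`

The ring to watch holds C9, N5, O8, C4 and C7, five atoms at the saddle point of `C=C/[CH:9]=[N+:5](/C)[O-:8].c1coc([C:4]#[CH:7])c1>>C=C[C@H:9]1[N:5](C)[O:8][C:4](c2ccco2)=[CH:7]1`. As drawn, from left to right, this step is a 1,3-dipolar cycloaddition of a nitrone to an alkyne. Reading the structures: C9 carries the vinyl group and a hydrogen, N5 carries the methyl group, C4 carries the furan ring, and C7 carries a hydrogen. C9-C7 forms and O8-C4 forms, two new bonds that close the ring as drawn. C9-N5 drops to a single bond. C7-C4 stands triple on the left and double on the right.

The saddle point and the minima on both sides were optimised at B3LYP-D3(BJ)/def2-SVP, and every other level below is a single point on those geometries. Open questions: how high is the barrier, how much energy does the step give off, and how far apart do the levels put these two numbers? Note to self: unless the sentence names something else, read every energy as electronic energy at B3LYP-D3(BJ)/def2-SVP in the gas phase and every barrier as measured from the separated molecules.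

For the optimised structures themselves, the calculation gives a barrier of 10.9 kcal/mol at B3LYP-D3(BJ)/def2-SVP in the gas phase, in electronic energy, above the separated molecules. The whole step carries a -44.1 kcal/mol reaction energy at B3LYP-D3(BJ)/def2-SVP in the gas phase, in electronic energy, between the separate, relaxed molecules of the two sides.

Swap only the basis set and those same geometries carry a barrier of 10.0 kcal/mol at B3LYP-D3(BJ)/6-31G(d)//B3LYP-D3(BJ)/def2-SVP in the gas phase, in electronic energy, above the separated molecules. For the whole step, that pairing has a -45.5 kcal/mol reaction energy at B3LYP-D3(BJ)/6-31G(d)//B3LYP-D3(BJ)/def2-SVP in the gas phase, in electronic energy, between the separate, relaxed molecules of the two sides. With B3LYP-D3(BJ)/def2-SVP as the reference, B3LYP-D3(BJ)/6-31G(d)//B3LYP-D3(BJ)/def2-SVP moves the barrier, counted from the separated molecules, by no more than 0.9 kcal/mol, in electronic energy in the gas phase: the two values count as about the same.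

Now change the functional and keep that basis set, which brings a barrier of 11.9 kcal/mol at M06-2X/6-31G(d)//B3LYP-D3(BJ)/def2-SVP in the gas phase, in electronic energy, above the separated molecules. The step as a whole comes with a -51.4 kcal/mol reaction energy at M06-2X/6-31G(d)//B3LYP-D3(BJ)/def2-SVP in the gas phase, in electronic energy, between the separate, relaxed molecules of the two sides. With B3LYP-D3(BJ)/def2-SVP as the reference, M06-2X/6-31G(d)//B3LYP-D3(BJ)/def2-SVP moves the barrier, counted from the separated molecules, by no more than 1.0 kcal/mol, in electronic energy in the gas phase: the two values count as about the same.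

The other basis set under that functional's name gives a barrier of 14.8 kcal/mol at M06-2X/6-311+G(d,p)//B3LYP-D3(BJ)/def2-SVP in the gas phase, in electronic energy, above the separated molecules. Its entry for the whole step is a -45.4 kcal/mol reaction energy at M06-2X/6-311+G(d,p)//B3LYP-D3(BJ)/def2-SVP in the gas phase, in electronic energy, between the separate, relaxed molecules of the two sides. With B3LYP-D3(BJ)/def2-SVP as the reference, M06-2X/6-311+G(d,p)//B3LYP-D3(BJ)/def2-SVP gives a barrier, counted from the separated molecules, that is 3.9 kcal/mol higher, in electronic energy in the gas phase.

Back to the starting basis set, now with a new functional, and the same geometries carry a barrier of 9.2 kcal/mol at PBE0-D3(BJ)/def2-SVP//B3LYP-D3(BJ)/def2-SVP in the gas phase, in electronic energy, above the separated molecules. Its entry for the whole step is a -51.6 kcal/mol reaction energy at PBE0-D3(BJ)/def2-SVP//B3LYP-D3(BJ)/def2-SVP in the gas phase, in electronic energy, between the separate, relaxed molecules of the two sides. With B3LYP-D3(BJ)/def2-SVP as the reference, PBE0-D3(BJ)/def2-SVP//B3LYP-D3(BJ)/def2-SVP gives a barrier, counted from the separated molecules, that is 1.7 kcal/mol lower, in electronic energy in the gas phase.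

One functional remains, paired with the basis set from two entries back, and it gives a barrier of 16.3 kcal/mol at ωB97X-D/6-311+G(d,p)//B3LYP-D3(BJ)/def2-SVP in the gas phase, in electronic energy, above the separated molecules. The whole step there carries a -44.6 kcal/mol reaction energy at ωB97X-D/6-311+G(d,p)//B3LYP-D3(BJ)/def2-SVP in the gas phase, in electronic energy, between the separate, relaxed molecules of the two sides. With B3LYP-D3(BJ)/def2-SVP as the reference, ωB97X-D/6-311+G(d,p)//B3LYP-D3(BJ)/def2-SVP gives a barrier, counted from the separated molecules, that is 5.4 kcal/mol higher, in electronic energy in the gas phase.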